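We begin with the ring of atoms in which the bonds change, and to see it we write the step on the board: `CS[C:4](=[S:6])[O:8][CH2:3]/[CH:1]=[CH:5]/c1ccc([N+](=O)[O-])cc1>>CS[C:4]([S:6][C@H:5](c1ccc([N+](=O)[O-])cc1)[CH:1]=[CH2:3])=[O:8]`. At the saddle point the reacting atoms form a ring of six atoms, S6, C4, O8, C3, C1 and C5, and its shape is a boat. Now let us read along the same atoms in the reactant. C4 carries the methylthio group and is joined to S6 by a double bond and to O8 by a single bond. O8 is bonded to the methylene carbon C3, C3 to C1, and C1 is joined by a double bond to C5, which bears the nitrophenyl group. On the way to the product, S6-C5 forms and O8-C3 breaks. C4-O8 rises to a double bond and S6-C4 drops to a single bond. C3-C1 rises to a double bond and C1-C5 drops to a single bond. The step drawn here, read from left to right, is a [3,3] rearrangement of an O-allylic thiono compound to the S-allylic thiolo compound, drawn as one step.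

The saddle point and the minima on both sides are optimised at B3LYP-D3(BJ)/def2-SVP in the gas phase, and every other level we use is a single point on those geometries. That leaves us with some open questions. How high is the barrier at the geometry's own level? What do the other levels give? Where does the product lie against the reactant? And how far does each barrier stand from that of the geometry's own level? Unless something else is named, an energy here is an electronic energy at B3LYP-D3(BJ)/def2-SVP in the gas phase and a barrier is counted from the reactant at its lowest located minimum.

As optimised, the step has a barrier that comes to 24.6 kcal/mol above the reactant at its lowest located minimum, in electronic energy at B3LYP-D3(BJ)/def2-SVP in the gas phase. Now we keep the geometries and change the level. The first single point brings a barrier that comes to 29.5 kcal/mol above the reactant at its lowest located minimum, in electronic energy at B3LYP/6-31G(d)//B3LYP-D3(BJ)/def2-SVP in the gas phase. The second has a barrier that comes to 23.8 kcal/mol above the reactant at its lowest located minimum, in electronic energy at B3LYP-D3(BJ)/6-31G(d)//B3LYP-D3(BJ)/def2-SVP in the gas phase. The third brings a barrier that comes to 23.1 kcal/mol above the reactant at its lowest located minimum, in electronic energy at B3LYP-D3(BJ)/def2-TZVP//B3LYP-D3(BJ)/def2-SVP in the gas phase. The fourth has a barrier that comes to 31.1 kcal/mol above the reactant at its lowest located minimum, in electronic energy at ωB97X-D/def2-TZVP//B3LYP-D3(BJ)/def2-SVP in the gas phase.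

Now the other end of the path, the product. As optimised, the step comes with a reaction energy of -6.8 kcal/mol between the reactant and the product, each at its lowest located minimum, in electronic energy at B3LYP-D3(BJ)/def2-SVP in the gas phase. We take the single points in the same sequence, and the first brings a reaction energy of -3.9 kcal/mol between the reactant and the product, each at its lowest located minimum, in electronic energy at B3LYP/6-31G(d)//B3LYP-D3(BJ)/def2-SVP in the gas phase. The second has a reaction energy of -6.1 kcal/mol between the reactant and the product, each at its lowest located minimum, in electronic energy at B3LYP-D3(BJ)/6-31G(d)//B3LYP-D3(BJ)/def2-SVP in the gas phase. The third brings a reaction energy of -9.2 kcal/mol between the reactant and the product, each at its lowest located minimum, in electronic energy at B3LYP-D3(BJ)/def2-TZVP//B3LYP-D3(BJ)/def2-SVP in the gas phase. The fourth has a reaction energy of -9.5 kcal/mol between the reactant and the product, each at its lowest located minimum, in electronic energy at ωB97X-D/def2-TZVP//B3LYP-D3(BJ)/def2-SVP in the gas phase.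

Back to the barriers, with each single point set against the geometry's own level. For the first, in electronic energy in the gas phase, the change from B3LYP-D3(BJ)/def2-SVP to B3LYP/6-31G(d)//B3LYP-D3(BJ)/def2-SVP raises the barrier, counted from the reactant at its lowest located minimum, by 4.9 kcal/mol. For the second, in electronic energy in the gas phase, the change from B3LYP-D3(BJ)/def2-SVP to B3LYP-D3(BJ)/6-31G(d)//B3LYP-D3(BJ)/def2-SVP moves the barrier, counted from the reactant at its lowest located minimum, by 0.8 kcal/mol: the two values count as about the same. For the third, in electronic energy in the gas phase, the change from B3LYP-D3(BJ)/def2-SVP to B3LYP-D3(BJ)/def2-TZVP//B3LYP-D3(BJ)/def2-SVP lowers the barrier, counted from the reactant at its lowest located minimum, by 1.5 kcal/mol. And for the fourth, in electronic energy in the gas phase, the change from B3LYP-D3(BJ)/def2-SVP to ωB97X-D/def2-TZVP//B3LYP-D3(BJ)/def2-SVP raises the barrier, counted from the reactant at its lowest located minimum, by 6.5 kcal/mol.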